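`C[S@@+:2]([CH2:8][C:1](N1CCCC1)=[CH2:7])[CH2-:9]`

Sulfur S2 carries a formal positive charge and three carbon groups: a methyl group, the methylene C9 with a formal negative charge, and the methylene C8, which is joined to C1. C1 bears the pyrrolidine nitrogen and a double bond to the terminal methylene C7. The reactant is thus a sulfonium ylide with an enamine unit on its allylic arm. The step as drawn is `C[S@@+:2]([CH2:8][C:1](N1CCCC1)=[CH2:7])[CH2-:9]>>C[S:2][CH2:9][CH2:7][C:1](N1CCCC1)=[CH2:8]`.

The step drawn here, read from left to right, is a [2,3]-sigmatropic rearrangement of an allylic sulfonium or ammonium ylide.

Which bonds change? C7-C9 forms, joining the carbon with the formal negative charge to the terminal methylene. C8-S2 breaks. C1-C8 rises to a double bond, and C7-C1 drops to a single bond. At the saddle point the reacting atoms C9, S2, C8, C1 and C7 form a ring of five atoms.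

What is new in the product? The product `[CH2:8]=[C:1]([CH2:7][CH2:9][S:2]C)N1CCCC1` carries no formal charges: two methylene carbons, C9 and C7, link S2 to C1, and C8 is the terminal methylene on C1.

In this class one molecule passes through the saddle point; level, geometries and harmonic frequencies: B3LYP-D3(BJ)/def2-SVP, gas phase; both barriers count from the reactant at its lowest located minimum. Zero-point energy is what a molecule's vibrations keep at absolute zero; a barrier takes in its change from starting point to saddle point.

This step's barrier: 2.4 kcal/mol in electronic energy, 1.6 kcal/mol with zero-point energy; the correction is -0.8 kcal/mol. Over 67 counted steps of the class: a median correction of -0.9 kcal/mol, -1.5 kcal/mol to -0.6 kcal/mol for four in five; this step's correction lies inside that range.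

Taking 0.9 kcal/mol off the electronic barrier of each of these steps gave the one with zero-point energy to within 0.6 kcal/mol in at least four cases in five: the margin to keep. The rule's answer for this step is 1.5 kcal/mol, the calculated barrier 1.6 kcal/mol; they part by 0.1 kcal/mol: inside the margin.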